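`C[C:4]1=[CH:9][CH:5]=[CH:7]C1.C[CH:2]=[O:8]>>C[C@@:4]12C[C@@H:7]([CH:5]=[CH:9]1)[C@@H:2](C)[O:8]2`

`N#C[C:4]1=[CH:9][CH:5]=[CH:7]C1.C[CH:2]=[O:8]>>C[C@H:2]1[C@@H:7]2C[C@@:4](C#N)([CH:9]=[CH:5]2)[O:8]1`

The two reactions drawn here belong to one class: read from left to right, each is a hetero-Diels-Alder reaction of a diene with a heterodienophile.

Same in both: one partner is acetaldehyde, with C2 double-bonded to O8 and a methyl group on C2. The other is a five-membered carbon ring with double bonds at C9-C4 and C7-C5, closed by a methylene carbon that joins C4 and C7.

Two bonds form in each reaction: C7-C2 and C4-O8. No bond breaks outright. C9-C4, C7-C5 and C2-O8 each drop to a single bond, and C5-C9 rises to a double bond.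

The one change is the group on C4: the methyl member carries a methyl group there, the cyano member a cyano group. C4 is one of the reacting atoms, so the group stands directly on an atom that gains a bond, the one to O8.

Each product is a bridged bicycle: a six-membered ring of C4, C9, C5, C7, C2 and O8, spanned by the methylene carbon between C4 and C7. In the product, C4 holds the varied group and O8 side by side, and C2 keeps its methyl group.

Every barrier below is an electronic energy in the gas phase; no structure is optimised anew for either level: the geometries are those of B3LYP-D3(BJ)/def2-SVP; no lower barrier is named where the two lie within 1.0 kcal/mol; the two barriers have the same kind of zero: the separated molecules.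

The barriers at B3LYP/def2-SVP are 22.0 kcal/mol for the methyl member and 29.1 kcal/mol for the cyano member: the two lie 7.1 kcal/mol apart, and the methyl member has the lower barrier.

The methyl member's barrier stands at 15.0 kcal/mol and the cyano member's at 22.3 kcal/mol at B3LYP-D3(BJ)/def2-SVP; the gap is 7.3 kcal/mol, and the lower barrier is the methyl member's.

The barriers move by -7.0 kcal/mol for the methyl member and by -6.8 kcal/mol for the cyano member between B3LYP/def2-SVP and B3LYP-D3(BJ)/def2-SVP; taken as the cyano member's barrier less the methyl member's, the gap is +7.1 kcal/mol at B3LYP/def2-SVP and +7.3 kcal/mol at B3LYP-D3(BJ)/def2-SVP, a move of 0.2 kcal/mol.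

Over 509 counted pairs, made of 516 reactions of this class, the median size of a barrier's move is 7.2 kcal/mol, that of a gap's move 0.3 kcal/mol; 0.8 kcal/mol or less is the move of eight gaps in ten; among the 349 pairs with a called gap at B3LYP/def2-SVP the order is the same at B3LYP-D3(BJ)/def2-SVP for 322, the other way round for 2 and too close to call for 25; this pair is one of those counted.

As for a further pair of this class, the gap at B3LYP-D3(BJ)/def2-SVP is usually found within 0.8 kcal/mol of the gap at B3LYP/def2-SVP; a single barrier is another matter: its median move, 7.2 kcal/mol, is at least twice the gap's, 0.3 kcal/mol; the 0.8 kcal/mol comes from the spread of the gaps' moves and says nothing of the error of either level.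

Worked on this pair: a move of 0.2 kcal/mol, within the allowance of 0.8 kcal/mol; the methyl member has the lower barrier at B3LYP/def2-SVP and at B3LYP-D3(BJ)/def2-SVP alike: the order holds.

How often such an estimate holds was counted on some computed cases of the class; for further cases it may hold less often.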